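For the step `C[C-:1]([CH:4]=[CH2:7])[N+:3]#[C:9]c1c(F)c(F)c(F)c(F)c1F>>C[C:1]1=[CH:4][CH2:7][C:9](c2c(F)c(F)c(F)c(F)c2F)=[N:3]1`, how high is the barrier, and how far does its value differ from one level of theory to the next on one set of optimised structures?

On the left, C1 bears the formal negative charge and carries a methyl group. C1 also carries the vinyl group, whose inner carbon is C4 and whose methylene end is C7. N3, next to C1, bears the formal positive charge and is triple-bonded to C9, and C9 carries a phenyl ring with five fluorine atoms. The atoms C7, C4, C1, N3 and C9 form an open chain, and its two ends are C7 and C9. One bond forms, C9-C7, so a ring of five atoms closes. In the drawn product, C1-C4 rises to a double bond, C4-C7 drops to a single bond and N3-C9 drops to a double bond. The step drawn here, read from left to right, is a 1,5-electrocyclisation of a C-vinyl nitrile ylide.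

Unless something else is named, an energy here is an electronic energy at B3LYP-D3(BJ)/def2-SVP in the gas phase and a barrier is counted from the reactant at its lowest located minimum. The saddle point and the minima on both sides were optimised at B3LYP-D3(BJ)/def2-SVP, and each further level here is a single point on those structures. How high is the barrier at the level of the geometry, and what is the reaction energy? What value does each further level assign to these two quantities?

The calculation arrives at a 12.6 kcal/mol barrier in electronic energy above the reactant at its lowest located minimum at B3LYP-D3(BJ)/def2-SVP in the gas phase. For the step as a whole, it finds a reaction energy of -41.8 kcal/mol in electronic energy between the reactant and the product, each at its lowest located minimum at B3LYP-D3(BJ)/def2-SVP in the gas phase.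

The first variation removes the dispersion term and keeps the basis set. The step then has a 14.1 kcal/mol barrier in electronic energy above the reactant at its lowest located minimum at B3LYP/def2-SVP//B3LYP-D3(BJ)/def2-SVP in the gas phase. Its energy balance comes to a reaction energy of -40.5 kcal/mol in electronic energy between the reactant and the product, each at its lowest located minimum at B3LYP/def2-SVP//B3LYP-D3(BJ)/def2-SVP in the gas phase. At B3LYP-D3(BJ)/def2-SVP, in electronic energy, the D3(BJ) dispersion term lowers the barrier, counted from the reactant at its lowest located minimum, by 1.5 kcal/mol.

The next variation restores the dispersion term and changes the basis set. Here the step has an 11.2 kcal/mol barrier in electronic energy above the reactant at its lowest located minimum at B3LYP-D3(BJ)/6-31G(d)//B3LYP-D3(BJ)/def2-SVP in the gas phase. The energy balance comes to a reaction energy of -44.3 kcal/mol in electronic energy between the reactant and the product, each at its lowest located minimum at B3LYP-D3(BJ)/6-31G(d)//B3LYP-D3(BJ)/def2-SVP in the gas phase. With B3LYP-D3(BJ)/def2-SVP as the reference, B3LYP-D3(BJ)/6-31G(d)//B3LYP-D3(BJ)/def2-SVP gives a barrier, counted from the reactant at its lowest located minimum, that is 1.4 kcal/mol lower, in electronic energy in the gas phase.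

A second functional now takes over on that basis set, with a 12.5 kcal/mol barrier in electronic energy above the reactant at its lowest located minimum at M06-2X/6-31G(d)//B3LYP-D3(BJ)/def2-SVP in the gas phase. The energy balance stands at a reaction energy of -50.2 kcal/mol in electronic energy between the reactant and the product, each at its lowest located minimum at M06-2X/6-31G(d)//B3LYP-D3(BJ)/def2-SVP in the gas phase. With B3LYP-D3(BJ)/def2-SVP as the reference, M06-2X/6-31G(d)//B3LYP-D3(BJ)/def2-SVP moves the barrier, counted from the reactant at its lowest located minimum, by no more than 0.1 kcal/mol, in electronic energy in the gas phase: the two values count as about the same.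

The series closes with a third functional and a basis set of its own, and the step has a 10.8 kcal/mol barrier in electronic energy above the reactant at its lowest located minimum at PBE0-D3(BJ)/def2-TZVP//B3LYP-D3(BJ)/def2-SVP in the gas phase. Its energy balance stands at a reaction energy of -47.5 kcal/mol in electronic energy between the reactant and the product, each at its lowest located minimum at PBE0-D3(BJ)/def2-TZVP//B3LYP-D3(BJ)/def2-SVP in the gas phase. With B3LYP-D3(BJ)/def2-SVP as the reference, PBE0-D3(BJ)/def2-TZVP//B3LYP-D3(BJ)/def2-SVP gives a barrier, counted from the reactant at its lowest located minimum, that is 1.8 kcal/mol lower, in electronic energy in the gas phase.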